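Take compound P, `C1CN([c:3]2[c:1]([cH:4]nc3c2cccc3C(F)(F)F)-[c:6]2[n:7]nc(S)[n:2]2Cc2ccccc2)[CH2:5]CN1C1CCCCC1`, and start at its cyclohexyl end. Cross the piperazine ring to the nitrogen bonded to C3 of a quinoline, noting H5 on the ring carbon beside that nitrogen. Step from C3 to C1, and you reach C1-C6, with C6 belonging to a triazole ring. Now take compound Q, `c1([n:9]([CH2:11]COC)[c:10]([n:15]n1)-[c:12]1[cH:8]nc2c(cccc2C(F)(F)F)[c:14]1NC1CC1)S`, and start at its methoxy end. Follow the ethyl chain, whose carbon bonded to N9 carries H11, into the triazole, and cross C10-C12 into the quinoline. What moves in each drawing? The step, each time, is a rotation around the bond that joins two aromatic rings, by way of the flat form. Both quinolines carry a trifluoromethyl group on the benzene ring, and both triazoles carry a thiol group. The origin of the energies and structures is the neural network potential OrbMol v2. What stands beside each axis? Next to the axis of compound P, N2 bears a methylene carbon, N7 is bare, C3 bears a nitrogen substituent and C4 bears a hydrogen. Around C10-C12 of compound Q, N15 is bare, N9 bears a methylene carbon, C8 bears a hydrogen and C14 bears a nitrogen substituent. The pattern is alike, and the groups differ: a benzyl group and a piperazine nitrogen in compound P, a methoxyethyl group and a cyclopropylamino nitrogen with its own hydrogen in compound Q. The potential imitates ωB97M-V in def2-TZVPD. In the flat form of compound P C3 lines up with N7, and C4 with N2. At the transition state, where C3 of compound P meets N7, H5···N7 is down to 2.54 Å. At the transition state the angle between the two ring planes of compound P comes to 2°; it is about 75° at the start and about 65° at the end. At the transition state N9 of compound Q faces C8 and N15 faces C14. Where N9 of compound Q passes C8, the nearest approach is H11···H8 at 1.84 Å. At the start the twist about C10-C12 of compound Q is about 35°, at the saddle point 6°, at the end about 45°. Barriers count from the starting minimum, as gas-phase electronic energy. What does each passage cost? You pay a climb of 14.5 kcal/mol to the saddle point for compound P, and you pay a barrier of 3.0 kcal/mol for compound Q. One starting conformer of each molecule was followed. The end of compound P lies 2.3 kcal/mol above the start. A single transition state was located in each molecule, and others may exist. End minus start of compound Q comes to 0.8 kcal/mol, and the two count as level. Compound P has the higher barrier, 11.5 kcal/mol above that of compound Q. Look back at your walk, and recall the benzyl and piperazine groups of compound P beside the methoxyethyl and cyclopropylamino groups of compound Q. These are different molecules, so a gap in barrier need not come from the axis alone.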